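Look at the groups on the reacting atoms in this drawing: `CC(=O)[N-:8][N+:5](C)=[CH2:7].CCO[C:1]#[CH:4]>>CCO[C:1]1=[CH:4][N:8](C(C)=O)[N:5](C)[CH2:7]1`. As drawn, from left to right, this step is a 1,3-dipolar cycloaddition of an azomethine imine to an alkyne.

On the left you have two molecules. What is `[CH2:7]=[N+:5](C)[N-:8]C(C)=O`? It is an open chain of three reacting atoms. C7 is a methylene end, joined to N5 by a double bond. N5 carries a methyl group and the formal positive charge, and N8 carries an acetyl group and the formal negative charge. And `[CH:4]#[C:1]OCC`? It has a triple bond between C1 and C4. C1 bears an ethoxy group, and C4 bears a hydrogen.

What stands on the right? You find one molecule, `CCOC1=CN(C(C)=O)N(C)C1`, with a five-membered ring and no formal charges.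

Which bonds are new? Two bonds form. C7-C1 forms between the methylene carbon and the carbon with the ethoxy group. N8-C4 forms between the nitrogen with the acetyl group and the carbon with the hydrogen. N5 is the middle atom of the chain, and neither new bond touches it.

Which bonds are gone? As drawn, no bond breaks outright. C7-N5 drops to a single bond. C1-C4 is triple on the left and double on the right. The two formal charges on N5 and N8 are gone as well.

Throughout this class two molecules become one; each reaction energy is the difference between the separate, relaxed molecules of the two sides: what the product side has, less what the reactant side has; the geometries, the harmonic frequencies and the energies all come from one level, B3LYP-D3(BJ)/def2-SVP in the gas phase. This step's reaction energy: -71.2 kcal/mol in electronic energy, -66.8 kcal/mol with zero-point energy; the correction is +4.4 kcal/mol. Every vibration keeps some energy even at absolute zero, its zero-point energy; two molecules end as one, so free motion has turned into further vibrations, and the product side holds more zero-point energy. Over 22,029 computed steps of every class in which two molecules become one (up to 28 non-hydrogen atoms), the middle one of the corrections is +4.5 kcal/mol; four in five stay between +3.4 kcal/mol and +5.6 kcal/mol; for a similar step of a class not counted here: add 4.5 kcal/mol to its electronic reaction energy; margin 1.1 kcal/mol. That count is mostly of cycloadditions, though, and a whole class of any kind can lie outside its margin. Set apart as this class, 137 counted steps show a median correction of +4.4 kcal/mol, with +4.0 kcal/mol to +4.7 kcal/mol for four in five; the step told here stands inside that range. The reaction energy with zero-point energy of a further step of this class is estimated by its electronic reaction energy plus 4.4 kcal/mol, the margin being 0.4 kcal/mol (how far that range reaches from its median); the margins told here describe the correction's spread, not the reaction energy's accuracy. Here the rule by the count of molecules yields -66.7 kcal/mol and the calculation -66.8 kcal/mol: a gap of 0.1 kcal/mol, inside that rule's margin of 1.1 kcal/mol. The class's rule on this step: -71.2 kcal/mol plus 4.4 kcal/mol gives -66.8 kcal/mol, which is the computed value to the tenth; on this step the class's rule is the closer of the two.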